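Which bonds change in the reaction `[CH2:5]=[S+:9][O-:1].COC(=O)[C:4]#[C:8]C(F)(F)F>>COC(=O)[C:4]1=[C:8](C(F)(F)F)[CH2:5][S:9][O:1]1`, and how high is the barrier of this step?

One reactant, `[CH2:5]=[S+:9][O-:1]`, is a chain of three atoms: C5 is a methylene end with two hydrogens, double-bonded to S9, and S9 is single-bonded to O1. S9 carries the formal positive charge and O1 the formal negative charge. The other reactant, `COC(=O)[C:4]#[C:8]C(F)(F)F`, is an alkyne with a substituent at each end and no hydrogen on either alkyne carbon. C4 bears a methyl ester group, joined through its carbonyl carbon, and C8 bears a trifluoromethyl group, joined through the carbon that holds three fluorine atoms.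

The step drawn here, read from left to right, is a 1,3-dipolar cycloaddition of a sulfine (a thiocarbonyl oxide) to an alkyne.

The two ends of the chain, C5 and O1, are the atoms that bond to the alkyne. The labels give the pairing: C5 meets C8, the carbon with the trifluoromethyl group, and O1 meets C4, the carbon with the ester group. Two bonds form, C5-C8 and O1-C4. C5-S9 drops to a single bond, and C4-C8 drops to a double bond. S9-O1 is drawn as a single bond on both sides of the arrow. At the transition state the reacting atoms C4, C8, C5, S9 and O1 form a ring of five atoms. The product, `COC(=O)[C:4]1=[C:8](C(F)(F)F)[CH2:5][S:9][O:1]1`, is a neutral ring of five atoms with a ring double bond. S9 now bears C5 and O1 and no formal charge, C4 bears the ester group and O1, and C8 bears the trifluoromethyl group and C5.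

On geometries from B3LYP-D3(BJ)/def2-SVP throughout: electronic energies in the gas phase, with barriers from the separated molecules. The barrier of this step: 12.1 kcal/mol at B3LYP/def2-SVP; 5.0 kcal/mol at B3LYP-D3(BJ)/def2-SVP; the move, -7.1 kcal/mol. The class's own record, 511 steps computed alike: a median move of -8.9 kcal/mol, eight of ten from -10.6 kcal/mol to -6.8 kcal/mol: this step lies inside that span. A next step of this class computed alike: its barrier at B3LYP/def2-SVP plus the class's median, give or take 2.1 kcal/mol, is what to expect at B3LYP-D3(BJ)/def2-SVP: it held in eight of ten or more of these steps. Held against this step: the sum, 3.2 kcal/mol, lies 1.8 kcal/mol from the barrier at B3LYP-D3(BJ)/def2-SVP, 5.0 kcal/mol: inside the allowance. Oxidised sulfur needs a larger basis than def2-SVP. This step's barrier is better taken from ωB97M-V/def2-TZVP, which on the same geometries gives 15.3 kcal/mol.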